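`[CH:3]#[N+:1][CH2-:4].c1cc([C:7]#[CH:9])co1`

Two bonds have to be made here, C3-C7 and C4-C9, and the drawing asks us to break none: `[CH:3]#[N+:1][CH2-:4].c1cc([C:7]#[CH:9])co1>>c1cc([C:7]2=[CH:9][CH2:4][N:1]=[CH:3]2)co1`. Let us take the left side slowly. In `[CH:3]#[N+:1][CH2-:4]` we have a chain of three heavy atoms: C3 carries one hydrogen and is bonded to N1, N1 bears the formal positive charge, and C4 is the methylene end with the formal negative charge. In `[CH:9]#[C:7]c1ccoc1` the two alkyne carbons are C7 and C9; C7 is bonded to the furan ring, and C9 carries the hydrogen. Those are the four carbons we keep our eyes on. C3 bonds to C7 and C4 bonds to C9, so a ring closes. Going round that ring on the right-hand side we pass C7, C9, C4, N1 and C3, and come back to C7. We write the product as `[CH:3]1=[N:1][CH2:4][CH:9]=[C:7]1c1ccoc1`: it has a five-membered ring with the furan ring as a substituent, and it carries no formal charges. C7-C9 is drawn triple on the left and double on the right, and so is N1-C3. C3 and C9 each keep their hydrogen, and C4 keeps its two.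

The step drawn here, read from left to right, is a 1,3-dipolar cycloaddition of a nitrile ylide to an alkyne.

Two conventions go up on the board next. For C3-C7 and C4-C9 we quote lengths and bond orders, and the bond orders are of Wiberg's kind, in the IAO basis. Read every energy as electronic energy at B3LYP-D3(BJ)/def2-SVP in the gas phase unless the sentence names something else, and every barrier as measured from the complex of the two partners.

We put our finger on the pairs C3 with C7 and C4 with C9: at 3% of the stretch of the path in which the bonds change the electronic energy at B3LYP-D3(BJ)/def2-SVP in the gas phase is 8.9 kcal/mol above the complex of the two partners, with C3-C7 at 2.76 Å (bond order 0.06), C4-C9 at 2.70 Å (0.06).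

Now the saddle of this climb. Where on the path does the transition state lie? The transition state lies at 26% of the stretch of the path in which the bonds change. Then how high does it stand? The climb comes out as a 12.7 kcal/mol barrier in electronic energy above the complex of the two partners at B3LYP-D3(BJ)/def2-SVP in the gas phase, alongside a 13.8 kcal/mol barrier in electronic energy above the complex of the two partners at ωB97M-V/def2-TZVP//B3LYP-D3(BJ)/def2-SVP in the gas phase. And how far have the two forming bonds come at the transition state? At the transition state the two forming bonds stand, on average, at 20% of their change in bond order; under 40% counts as early and over 60% as late, so it is early; the per cent of the stretch measures something else, the place on the way. The path runs in one stage.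

We return to C3-C7 and C4-C9 for one further look: at 49% of the stretch of the path in which the bonds change the electronic energy at B3LYP-D3(BJ)/def2-SVP in the gas phase is 3.1 kcal/mol above the complex of the two partners, with C3-C7 at 2.26 Å (bond order 0.48), C4-C9 at 2.14 Å (0.57).

At 49% of that stretch the path is not yet at its end: the energy there lies 89.5 kcal/mol above the minimum at the product end of the path. The step as drawn has a reaction energy in electronic energy between the minima at the two ends of the path at B3LYP-D3(BJ)/def2-SVP in the gas phase that comes to -86.4 kcal/mol.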